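Notes to self on this pair.

The nitro member: `C[C:3](C)=[N+:9]=[N-:1].C[C:5]([N+](=O)[O-])=[CH2:8]>>C[C:3]1(C)[N:9]=[N:1][CH2:8][C@@:5]1(C)[N+](=O)[O-]`

The methyl member: `C[C:3](C)=[N+:9]=[N-:1].C[C:5](C)=[CH2:8]>>C[C:3]1(C)[N:9]=[N:1][CH2:8][C:5]1(C)C`

The two reactions shown share their class: either one, taken from left to right as drawn, is a 1,3-dipolar cycloaddition of a diazo compound to an alkene.

Same in both members: the left-hand side holds one diazo compound, with two methyl groups on C3, C3 bonded to N9, and N1 at the end of the chain. N9 carries the formal plus charge, N1 the formal minus charge. Its partner on the left-hand side is an alkene with a double bond C5-C8, where C8 is a methylene end and C5 carries one methyl group and the varied group.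

The right-hand side of each member is a single molecule, built on a five-membered ring of C3, N9, N1, C8 and C5. Two bonds form: C3-C5 and N1-C8. C3-N9 drops to a single bond, and C5-C8 drops to a single bond. The formal charges on N9 and N1 are gone.

The one change between the members is the varied group: a nitro group in the nitro member, a methyl group in the methyl member. On the left-hand side it sits directly on C5, an atom whose bonds change. On the right-hand side it is on C5 as well, now a ring carbon bonded to C3 and C8.

Two reaction energies within 1.0 kcal/mol of each other are too close to call; otherwise the more negative one is named as the lower; the same structures, optimised at B3LYP-D3(BJ)/def2-SVP, are used for both kinds of energy, and the harmonic frequencies come from that level; the four reaction energies are computed at B3LYP-D3(BJ)/def2-SVP for the gas phase; both reaction energies are defined alike: the difference between the separate, relaxed molecules of the two sides, with the left-hand side subtracted; each free energy is that of ideal gases at 1 atm and 298.15 K; both reactions join two molecules into one; the entropy lost with the free motion of two molecules enters only the free energy, with a plus sign.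

The nitro member has a reaction energy of -34.1 kcal/mol in electronic energy, the methyl member one of -31.2 kcal/mol: the nitro member is lower in reaction energy by 2.9 kcal/mol.

The nitro member's reaction energy in free energy amounts to -14.6 kcal/mol, the methyl member's to -11.9 kcal/mol: the nitro member is lower in reaction energy by 2.7 kcal/mol.

The difference, the methyl member's reaction energy less the nitro member's, is what a formal exchange would cost or give: the methyl member's reaction forwards together with the nitro member's backwards.

On going from electronic energy to free energy the reaction energy of the nitro member shifts by +19.5 kcal/mol, the one of the methyl member by +19.3 kcal/mol: the difference goes from +2.9 kcal/mol to +2.7 kcal/mol, a change of 0.2 kcal/mol.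

For this class the count runs over 132 pairs, which draw on 150 reactions: by size, reaction energies shift by 17.9 kcal/mol in the median and differences change by 0.4 kcal/mol; eight in ten differences change by no more than 0.8 kcal/mol; a lower member can be named in electronic energy in 92 pairs: in free energy the same member is lower in 81, the other in none, and the call is too close in 11; this pair was itself counted.

Looking ahead to the next pair of this class, the difference in free energy can be put equal to the one in electronic energy, a rule that is off by 0.8 kcal/mol or less eight times out of ten; in 81 of the 92 ranked pairs the lower member stays the same; one reaction energy alone shifts by 17.9 kcal/mol in the median, at least double the 0.4 kcal/mol of a difference; the 0.8 kcal/mol reflects how the differences scatter, not how accurate the harmonic treatment is.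

This pair's own difference changes by 0.2 kcal/mol between the two settings, within the rule's 0.8 kcal/mol; and the nitro member keeps the lower reaction energy from electronic energy to free energy.

How often such an estimate holds was counted on some computed cases of the class; for further cases it may hold less often.

With the geometries unchanged, a better level, ωB97M-V/def2-TZVP, gives electronic reaction energies of -41.4 kcal/mol for the nitro member and -39.2 kcal/mol for the methyl member.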